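`C[S:8](C)=O.N#Cc1ccc([C:1](=[O:6])[O:7][OH:5])cc1`

The sulfur S8 of `C[S:8](C)=O` carries two methyl groups and one doubly bonded oxygen, and those two methyl groups are the only carbon on it. Its partner `N#Cc1ccc([C:1](=[O:6])[O:7][OH:5])cc1` has a benzene ring with a cyano group on one ring carbon and, para to it, the carbon C1. C1 carries no hydrogen: beside the ring carbon, its neighbours are a doubly bonded O6 and a singly bonded O7. O7 is joined to O5, and O5 carries H5, the end of the chain. Of the reacting atoms, S8 belongs to the sulfoxide, while C1, O5, O6, O7 and H5 all belong to the one peracid group. The step as drawn is `C[S:8](C)=O.N#Cc1ccc([C:1](=[O:6])[O:7][OH:5])cc1>>C[S:8](C)(=O)=[O:5].N#Cc1ccc([C:1]([OH:6])=[O:7])cc1`.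

As drawn, from left to right, this step is an oxidation of a sulfoxide to a sulfone by a peracid. The barrier is computed for the neutral sulfoxide and the neutral peracid in the gas phase, so it gives no rate, and this step alone does not show how a sulfoxide compares with its sulfide.

Two bonds form and two break. O5 changes partners: the O5-O7 bond breaks and the S8-O5 bond forms. H5 changes partners as well: the O5-H5 bond breaks and the H5-O6 bond forms. At C1 the two oxygens trade places, as C1-O6 drops to a single bond and O7-C1 rises to a double bond. The new sulfone `C[S:8](C)(=O)=[O:5]` has two doubly bonded oxygens on S8, one of them O5, and `N#Cc1ccc([C:1](=[O:7])[OH:6])cc1` is a carboxylic acid with the former H5 on O6 and O7 as its carbonyl oxygen.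

One level throughout, B3LYP-D3(BJ)/def2-SVP, geometries and harmonic frequencies included; 298.15 K, ideal gases at 1 atm each; in this class two molecules meet at the saddle point; each barrier is taken from the separated molecules. From electronic to Gibbs free energy a barrier adds three changes: zero-point energy, thermal enthalpy, and entropy times minus the temperature. In free energy the barrier of this step reads 14.6 kcal/mol, in electronic energy 4.0 kcal/mol: they differ by the correction, +10.6 kcal/mol. Taken alone the entropy term amounts to +10.6 kcal/mol; joining two freely moving molecules into one unit at the saddle point trades translation and rotation for vibration. Counted over 53 of the class's steps, the correction has a median of +11.0 kcal/mol; the middle four fifths reach from +10.4 kcal/mol to +11.7 kcal/mol; the step told here lies inside that range. With 11.0 kcal/mol added, the electronic barrier met the barrier in free energy within 0.7 kcal/mol in at least four of five counted steps; the same serves for a further step of the class. The rule's answer for this step is 15.0 kcal/mol, the calculated barrier 14.6 kcal/mol; they part by 0.4 kcal/mol: inside the margin.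

How often such an estimate holds was counted on some computed cases of the class; for further cases it may hold less often.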